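`[Pd+:6](<-[OH:3][B-:2]([c:5]1ccc(cc1)F)(O)O)(<-[P:4](c1ccccc1)(c1ccccc1)c1ccccc1)[c:1]1cccc(n1)C(NCc1c[nH]c2c1cccc2)=O`

A: On both sides of this step the pyridine ring stays on Pd6 through C1, and O3 stays bonded to Pd6 and to B2. The amide next to the ring nitrogen and the indole group on its far side take no part: `[Pd+:6](<-[OH:3][B-:2]([c:5]1ccc(cc1)F)(O)O)(<-[P:4](c1ccccc1)(c1ccccc1)c1ccccc1)[c:1]1cccc(n1)C(NCc1c[nH]c2c1cccc2)=O>>[Pd:6](<-[P:4](c1ccccc1)(c1ccccc1)c1ccccc1)(<-[OH:3][B:2](O)O)([c:1]1nc(C(NCc2c[nH]c3ccccc32)=O)ccc1)[c:5]1ccc(cc1)F`

B: In kind, the step is a transmetalation from boron to palladium.

A: What else sits on the metal?

B: Pd6 carries triphenylphosphine through P4.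

A: Where does the fluorophenyl ring sit?

B: At the start C5 is bound to B2 and already reaches the fourth site on Pd6. Its fluorine lies para to C5, and B2 also holds O3 and its other hydroxy groups.

A: What changes, then?

B: Pd6-C5 forms and C5-B2 breaks. Both geometries and energies rest on the neural network potential OrbMol v2.

A: The forecaster saw the drawing alone and read the start as an ion pair, a cationic palladium tied to an anionic borate through O3. It judged the four-membered ring of Pd6, O3, B2 and C5 preorganised, and it pictured the step as little more than a slide of C5 from boron onto palladium. It took the electron-rich borate to make C5 nucleophilic, with the para fluorine taking off only a little, and it counted the positive charge on palladium as the pull from the other side. It granted that the phosphine opposite weakened the approach of C5, yet it still held this site the most accessible one. The collapse of charge separation into neutral boric acid, held weakly through O3, persuaded it that the step ran clearly downhill over an early, low saddle point. It placed the cost mainly in stretching C5-B2 and tilting the ring, and it left the pyridyl and indole groups as spectators with O3 bound throughout.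

B: Gas-phase electronic energy is meant, counted from the first minimum. The step climbs over a 12.3 kcal/mol barrier. One initial conformer lies behind the barrier. The forecast of 8.0 kcal/mol for the barrier came out 4.3 kcal/mol too low.

A: And the two ends of the step?

B: The end minus the start is -0.8 kcal/mol, too little to call one the lower. At this level the two ends lie closer in energy than the forecast of a clearly downhill step implied.

A: What does the forming bond do?

B: Pd6-C5 runs from 2.30 Å in the form it leaves to 2.15 Å in the transition structure and to 2.04 Å in the form it reaches. On the forming bond at the saddle point the forecaster offered 2.27 Å, which is 0.12 Å too long.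

A: And the breaking bond?

B: C5-B2 is 1.66 Å in the form it leaves and 2.01 Å at the saddle. The guess of 1.88 Å for the breaking bond at the saddle point was 0.13 Å too short.

A: What faces what round the metal at the saddle point?

B: Around Pd6, C5 faces P4 and O3 faces C1 at the saddle point. The angle C1-Pd6-C5 is 104° in the form it leaves, 91° at the transition state and 85° in the form it reaches.

A: How do the bonds to O3 behave?

B: Pd6-O3 is 2.14 Å in the form it leaves and 2.17 Å in the transition state. At the transition state B2-O3 reads 1.46 Å; it is 1.54 Å in the form it leaves and 1.39 Å in the form it reaches.

A: The potential imitates ωB97M-V with def2-TZVPD.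

B: Boron itself finishes the step with oxygen alone around it. The sum of the three oxygen-boron-oxygen angles at B2 goes from 329° in the form it leaves to 342° at the saddle point and to 360° in the form it reaches.

A: And the bond that stays on the pyridine ring?

B: Pd6-C1 passes from 1.97 Å through 1.97 Å at the saddle point to 1.96 Å. No further arrangement of the groups round palladium was computed.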